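`CC(C)(C)[C@H:6]([CH:2]=[CH2:1])[O:5][C:9](C)=[CH2:7]>>CC(C)(C)/[CH:6]=[CH:2]\[CH2:1][CH2:7][C:9](C)=[O:5]`

`C[C:9]([O:5][C@@H:6](c1cccnc1)[CH:2]=[CH2:1])=[CH2:7]>>C[C:9](=[O:5])[CH2:7][CH2:1]/[CH:2]=[CH:6]\c1cccnc1`

The pair shown is made of two reactions of a single class: each time, from left to right as drawn, a Claisen-type [3,3]-sigmatropic rearrangement of an allyl vinyl or allyl aryl ether, sulfide or amine.

Same in both: six labelled atoms in a row, C1, C2, C6, O5, C9, C7, with a methyl group on C9 and a hydrogen on C6. The left-hand side of each reaction is an ether. O5 links C6 to C9, C6 carries a vinyl group made of C2 and C1, and C9 carries a terminal methylene, C7. The right-hand side of each is an open-chain ketone: C9 is the carbonyl carbon, O5 its oxygen, and the methylene groups C7 and C1 are joined to an alkene between C2 and C6.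

New on the right: the C7-C1 bond. Gone on the right: the O5-C6 bond. Between atoms that stay bonded, C9-O5 rises to a double bond, C6-C2 rises to a double bond, C7-C9 drops to a single bond and C2-C1 drops to a single bond.

The one changed group is on C6: a tert-butyl group in the tert-butyl member, a 3-pyridyl group in the 3-pyridyl member. On the left-hand side it stands directly on C6, the atom bonded to O5. On the right-hand side it stands directly on C6 again, now an alkene carbon.

Lower means more negative or less positive, and a lower member is named only where the two differ by more than 1.0 kcal/mol; only the level changes; the reaction energies stay electronic and in the gas phase; right-hand side less left-hand side, taken between the reactant and the product, each at its lowest located minimum: that is either member's reaction energy; reactants and products keep the structures optimised at B3LYP-D3(BJ)/def2-SVP, at whichever level their energy is computed.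

For the reaction energy at M06-2X/def2-TZVP the calculation returns -13.5 kcal/mol for the tert-butyl member and -19.1 kcal/mol for the 3-pyridyl member; the two differ by 5.6 kcal/mol, with the 3-pyridyl member the lower.

At ωB97M-V/def2-TZVP the tert-butyl member shows a reaction energy of -15.6 kcal/mol, the 3-pyridyl member one of -20.8 kcal/mol: the 3-pyridyl member is lower in reaction energy by 5.2 kcal/mol.

On paper, the 3-pyridyl member's reaction forwards and the tert-butyl member's backwards add up to an exchange, whose energy is the 3-pyridyl member's reaction energy less the tert-butyl member's.

The step from M06-2X/def2-TZVP to ωB97M-V/def2-TZVP changes the reaction energy of the tert-butyl member by -2.1 kcal/mol and that of the 3-pyridyl member by -1.7 kcal/mol; the difference between the two changes by 0.4 kcal/mol, from -5.6 kcal/mol to -5.2 kcal/mol.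

In this class, where 1,593 pairs of 1,624 reactions are counted, this change of level shifts a reaction energy by 2.6 kcal/mol and the difference within a pair by 0.3 kcal/mol, median sizes; in eight pairs out of ten the difference changes by at most 0.5 kcal/mol; 1,137 pairs can be ranked at M06-2X/def2-TZVP, and at ωB97M-V/def2-TZVP the ranking is unchanged in 1,078, reversed in none and lost, as too close, in 59; this pair was itself counted for the class.

Given a further pair from this class, the difference at M06-2X/def2-TZVP is kept as the estimate at ωB97M-V/def2-TZVP, with 0.5 kcal/mol either way covering eight cases out of ten; the lower member stays the lower in 1,078 of 1,137 pairs that can be ranked; a difference changes by 0.3 kcal/mol in the median, a reaction energy on its own shifts by 2.6 kcal/mol: at least twice as much; whether either level is right in itself, these counts do not say.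

Held against that rule, this pair's difference changes by 0.4 kcal/mol, within the rule's 0.5 kcal/mol; at M06-2X/def2-TZVP as at ωB97M-V/def2-TZVP, the lower reaction energy belongs to the 3-pyridyl member.

How often such an estimate holds was counted on some computed cases of the class; for further cases it may hold less often.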